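I start with what the forecaster could see, and what not. It had the two structures, the list of bonds that change, and the questions. It had no number from any calculation.

I look at the same drawing. The reactant is `COC(C)(N)C(C)O` and the product is `COC(C)C(C)(N)O`. With labels the step reads `C[O:3][C:2](C)(N)[CH:7](C)[OH:4]>>C[O:3][CH:7](C)[C:2](C)(N)[OH:4]`. C2 carries the methoxy oxygen O3, a methyl group and an amino group. Its neighbour C7 carries the hydroxyl oxygen O4, a methyl group and a hydrogen. The two oxygens trade places. C2-O3 breaks and C7-O4 breaks. C2-O4 forms and C7-O3 forms. The four reacting atoms make a ring of four atoms at the transition state. No bond to hydrogen is on the list of changes.

Now the forecast, step by step. The forecaster reasoned that both oxygens would have to bridge the two carbons with partial bonds on both sides. It reasoned that a four-membered arrangement of this kind should be costly, because the orbitals would align poorly and the bridging oxygens would carry charge separation. So the forecaster expected a high barrier. It thought that the amino group on C2 would take something off that barrier by supporting positive character there.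

Then the lengths at C7. The forecaster argued that C7 should support positive charge poorly. It therefore expected the two partial bonds at C7 to stay tight at the transition state. It guessed that the forming bond to O3 would be slightly longer than the breaking bond to O4.

Then the position. The forecaster judged that the step should be close to thermoneutral, since it thought that the functional arrangements on the two sides were alike. From that it expected a transition state midway along the path.

That is the forecast. I move on to the optimised saddle point, and I take geometry before energy.

I begin at C7. The breaking bond starts with C7-O4 at 1.42 Å at the reactant end of the path. At the saddle point I find C7-O4 at 1.87 Å at the transition state. On this bond, the forecast of 1.88 Å for C7-O4 came out 0.01 Å too long, which counts as a hit.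

The partner bond at the same carbon comes next. The optimised structure has C7-O3 at 1.95 Å. The forecast of 1.92 Å for C7-O3 came out 0.03 Å too short, which counts as a hit.

Now the other carbon. The saddle point also shows C2-O3 at 2.24 Å and C2-O4 at 2.07 Å. I check that this really is a saddle point: the frequency analysis yields a single imaginary frequency of 681i cm-1. I ask which bonds move in that mode. Of the stretching of the four forming and breaking bonds in the imaginary mode, C7-O4 makes up 43%, and of the stretching of the four forming and breaking bonds in the imaginary mode, C7-O3 makes up 42%.

How far has each bond come? I need a convention for that: bond orders are Wiberg bond orders in the IAO basis and charges are IAO charges, at B3LYP-D3(BJ)/def2-SVP. For the two breaking bonds, C2-O3 has covered 86% of the way to its product bond order at the transition state, and C7-O4 has covered 56% of the way to its product bond order. For the two forming bonds, C7-O3 has covered 36% of the way to its product bond order, and C2-O4 has covered 23% of the way to its product bond order. At C2 itself, C2-O3 is further along than C2-O4 at the transition state. Over the whole set, on average the four forming and breaking bonds stand at 51% of their change in bond order at the transition state. As to where the saddle point lies, the blind forecast that the transition state would be central holds: the saddle point is central.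

The energy is left. I fix the convention once: unless something else is named, an energy here is an electronic energy at M06-2X/def2-TZVP on geometries from B3LYP-D3(BJ)/def2-SVP in the gas phase, and a barrier is counted from the minimum at the reactant end of the path. I look at the two ends of the path and find a reaction energy in electronic energy between the minima at the two ends of the path at M06-2X/def2-TZVP//B3LYP-D3(BJ)/def2-SVP in the gas phase that comes to -2.1 kcal/mol. Then the climb. The geometry level itself gives a barrier in electronic energy above the minimum at the reactant end of the path at B3LYP-D3(BJ)/def2-SVP in the gas phase that comes to 67.9 kcal/mol. A second functional gives a barrier in electronic energy above the minimum at the reactant end of the path at ωB97M-V/def2-TZVP//B3LYP-D3(BJ)/def2-SVP in the gas phase that comes to 71.4 kcal/mol. The value I came for is a barrier in electronic energy above the minimum at the reactant end of the path at M06-2X/def2-TZVP//B3LYP-D3(BJ)/def2-SVP in the gas phase that comes to 76.8 kcal/mol. Against that number, the blind forecast of 55.0 kcal/mol for the barrier in electronic energy above the minimum at the reactant end of the path at M06-2X/def2-TZVP//B3LYP-D3(BJ)/def2-SVP in the gas phase came out 21.8 kcal/mol too low.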